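`FC(F)(F)[C:5]([CH2:8][C@@H:1](c1ccccc1)[CH:2]=[CH2:3])=[CH2:7]`

What sits on the reacting atoms? A phenyl group stands on C1, which is bonded to C8 and to C2, the inner carbon of the terminal double bond C2 and C3 share. A trifluoromethyl group stands on C5, which is double-bonded to C7 and singly bonded to C8. The step as drawn is `FC(F)(F)[C:5]([CH2:8][C@@H:1](c1ccccc1)[CH:2]=[CH2:3])=[CH2:7]>>FC(F)(F)[C:5](=[CH2:8])[CH2:7][CH2:3]/[CH:2]=[CH:1]/c1ccccc1`.

As drawn, from left to right, this step is a Cope rearrangement.

Which bonds change? The C1-C8 bond breaks and the C3-C7 bond forms. C2-C1 and C8-C5 each rise to a double bond, while C3-C2 and C5-C7 each drop to a single bond. At the transition state the reacting atoms form a ring of six atoms, in a chair.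

How high should the climb be? The forecaster reasoned that the phenyl group would delocalize the partial radical character on C1. It expected this to bring the barrier under that of the bare hydrocarbon. The forecaster thought the trifluoromethyl group on C5 nearly neutral, since a central substituent should interact weakly with the delocalized array.

Where should the step end? The forecaster reasoned that the product would gain conjugation between the phenyl ring and the new double bond at C1. It expected that disubstituted trans double bond to be stabilized over the terminal one. The forecaster judged that the alkene bearing the trifluoromethyl group would change little. It concluded that the step would run downhill.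

For the energies that come, unless something else is named, an energy here is an electronic energy at ωB97M-V/def2-TZVP on geometries from B3LYP-D3(BJ)/def2-SVP in the gas phase, and a barrier is counted from the reactant at its lowest located minimum. The calculation arrives at a barrier in electronic energy above the reactant at its lowest located minimum at ωB97M-V/def2-TZVP//B3LYP-D3(BJ)/def2-SVP in the gas phase that comes to 33.7 kcal/mol. The blind forecast of 29.5 kcal/mol for the barrier in electronic energy above the reactant at its lowest located minimum at ωB97M-V/def2-TZVP//B3LYP-D3(BJ)/def2-SVP in the gas phase lies 4.2 kcal/mol under the calculated value.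

From where is the barrier counted? A second starting point gives a barrier in electronic energy above the minimum at the reactant end of the path at ωB97M-V/def2-TZVP//B3LYP-D3(BJ)/def2-SVP in the gas phase that comes to 32.4 kcal/mol.

What do other levels make of the same structures? Keeping the structures of the saddle point and of the minima on both sides as B3LYP-D3(BJ)/def2-SVP gave them, the barrier in electronic energy above the reactant at its lowest located minimum in the gas phase is 27.2 kcal/mol at B3LYP-D3(BJ)/def2-SVP, 27.3 kcal/mol at B3LYP/6-31G(d), 26.3 kcal/mol at B3LYP-D3(BJ)/6-31G(d), 28.0 kcal/mol at PBE0-D3(BJ)/def2-TZVP and 33.7 kcal/mol at ωB97M-V/def2-TZVP. Taking the shifts one at a time, set against B3LYP-D3(BJ)/def2-SVP, B3LYP/6-31G(d)//B3LYP-D3(BJ)/def2-SVP moves the barrier, counted from the reactant at its lowest located minimum, by 0.1 kcal/mol, which counts as about the same, both in electronic energy in the gas phase. Next, set against B3LYP-D3(BJ)/def2-SVP, B3LYP-D3(BJ)/6-31G(d)//B3LYP-D3(BJ)/def2-SVP moves the barrier, counted from the reactant at its lowest located minimum, by 0.9 kcal/mol, which counts as about the same, both in electronic energy in the gas phase. Finally, set against B3LYP-D3(BJ)/def2-SVP, PBE0-D3(BJ)/def2-TZVP//B3LYP-D3(BJ)/def2-SVP moves the barrier, counted from the reactant at its lowest located minimum, by 0.8 kcal/mol, which counts as about the same, both in electronic energy in the gas phase.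

Where does the step lead? It ends with a reaction energy in electronic energy between the minima at the two ends of the path at ωB97M-V/def2-TZVP//B3LYP-D3(BJ)/def2-SVP in the gas phase that comes to -3.7 kcal/mol. It shows a reaction energy in electronic energy between the minima at the two ends of the path at B3LYP-D3(BJ)/def2-SVP in the gas phase that comes to -6.1 kcal/mol. It also shows a reaction energy in electronic energy between the separate, relaxed molecules of the two sides at ωB97M-V/def2-TZVP//B3LYP-D3(BJ)/def2-SVP in the gas phase that comes to -2.4 kcal/mol. The blind forecast of -6.0 kcal/mol for the reaction energy in electronic energy between the separate, relaxed molecules of the two sides at ωB97M-V/def2-TZVP//B3LYP-D3(BJ)/def2-SVP in the gas phase lies 3.6 kcal/mol under the calculated value.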